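`COC(OC)[n:1]1[n:2][c:3](-c2ccccc2)[o:9][c:4]1=O`

Let's start with what we have on the board. The reactant is a five-membered ring. N1 carries a carbon that bears two methoxy groups, and its neighbours in the ring are N2 and C4. C3 carries the phenyl group and is joined to N2 and to the ring oxygen O9. C4 sits between O9 and N1 and bears the carbonyl oxygen. Here is the step as we draw it: `COC(OC)[n:1]1[n:2][c:3](-c2ccccc2)[o:9][c:4]1=O>>COC(OC)[N-:1][N+:2]#[C:3]c1ccccc1.O=[C:4]=[O:9]`. As drawn, from left to right, this step is a loss of carbon dioxide from a 1,3,4-oxadiazol-2(3H)-one to a nitrile imine.

Reading across the arrow, C3-O9 breaks and N1-C4 breaks. C4-O9 rises to a double bond, and the carbon dioxide leaves. On the right, N1 carries a negative formal charge, N2 carries a positive one, and N2 is triply bonded to C3.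

We take the saddle point and the minima on both sides as optimised at B3LYP-D3(BJ)/def2-SVP, and every other level is a single point on those geometries. How high is the saddle point above the reactant? What does each of the other levels give for it? How far does each one stand from the geometry's own level? Energies are given in electronic energy at B3LYP-D3(BJ)/def2-SVP in the gas phase, unless something else is named, and a barrier is counted from the reactant at its lowest located minimum.

The calculation starts us off with a barrier of 52.1 kcal/mol in electronic energy above the reactant at its lowest located minimum at B3LYP-D3(BJ)/def2-SVP in the gas phase. With the dispersion term left off, we write down a barrier of 52.0 kcal/mol in electronic energy above the reactant at its lowest located minimum at B3LYP/def2-SVP//B3LYP-D3(BJ)/def2-SVP in the gas phase. Another basis set on that same name brings a barrier of 52.3 kcal/mol in electronic energy above the reactant at its lowest located minimum at B3LYP/6-31G(d)//B3LYP-D3(BJ)/def2-SVP in the gas phase. Now we change the name of the functional and the basis set, and the next line on the board is a barrier of 55.0 kcal/mol in electronic energy above the reactant at its lowest located minimum at M06-2X/6-311+G(d,p)//B3LYP-D3(BJ)/def2-SVP in the gas phase. On the same basis set, the next name brings a barrier of 54.8 kcal/mol in electronic energy above the reactant at its lowest located minimum at ωB97X-D/6-311+G(d,p)//B3LYP-D3(BJ)/def2-SVP in the gas phase. The last line of this list is a barrier of 56.2 kcal/mol in electronic energy above the reactant at its lowest located minimum at PBE0-D3(BJ)/def2-TZVP//B3LYP-D3(BJ)/def2-SVP in the gas phase.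

What about the far side of the step, with the two products apart from each other? We begin again from the geometry's own level, with a reaction energy in electronic energy between the separate, relaxed molecules of the two sides at B3LYP-D3(BJ)/def2-SVP in the gas phase that comes to 45.4 kcal/mol. The next two lines are a reaction energy in electronic energy between the separate, relaxed molecules of the two sides at B3LYP/def2-SVP//B3LYP-D3(BJ)/def2-SVP in the gas phase that comes to 41.2 kcal/mol and a reaction energy in electronic energy between the separate, relaxed molecules of the two sides at B3LYP/6-31G(d)//B3LYP-D3(BJ)/def2-SVP in the gas phase that comes to 41.5 kcal/mol. Then we write a reaction energy in electronic energy between the separate, relaxed molecules of the two sides at M06-2X/6-311+G(d,p)//B3LYP-D3(BJ)/def2-SVP in the gas phase that comes to 46.9 kcal/mol. Beneath it goes a reaction energy in electronic energy between the separate, relaxed molecules of the two sides at ωB97X-D/6-311+G(d,p)//B3LYP-D3(BJ)/def2-SVP in the gas phase that comes to 45.3 kcal/mol. The list closes with a reaction energy in electronic energy between the separate, relaxed molecules of the two sides at PBE0-D3(BJ)/def2-TZVP//B3LYP-D3(BJ)/def2-SVP in the gas phase that comes to 47.6 kcal/mol.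

Now we go back to the barrier and take the shifts in the same order. We begin with the dispersion term: at B3LYP-D3(BJ)/def2-SVP, in electronic energy, the D3(BJ) dispersion term moves the barrier, counted from the reactant at its lowest located minimum, by 0.0 kcal/mol, which counts as about the same. For the other basis set, going from B3LYP-D3(BJ)/def2-SVP to B3LYP/6-31G(d)//B3LYP-D3(BJ)/def2-SVP, in electronic energy in the gas phase, moves the barrier, counted from the reactant at its lowest located minimum, by 0.2 kcal/mol, which counts as about the same (this shift includes the effect of dropping the dispersion correction). With the next name on the board, going from B3LYP-D3(BJ)/def2-SVP to M06-2X/6-311+G(d,p)//B3LYP-D3(BJ)/def2-SVP, in electronic energy in the gas phase, raises the barrier, counted from the reactant at its lowest located minimum, by 3.0 kcal/mol. Then comes the line beneath it: going from B3LYP-D3(BJ)/def2-SVP to ωB97X-D/6-311+G(d,p)//B3LYP-D3(BJ)/def2-SVP, in electronic energy in the gas phase, raises the barrier, counted from the reactant at its lowest located minimum, by 2.7 kcal/mol. And for the last line on the board, going from B3LYP-D3(BJ)/def2-SVP to PBE0-D3(BJ)/def2-TZVP//B3LYP-D3(BJ)/def2-SVP, in electronic energy in the gas phase, raises the barrier, counted from the reactant at its lowest located minimum, by 4.1 kcal/mol.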